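Which bonds have to be made and broken in `CC(C)c1cc[c:3]([N:4]=[N+:7]=[N-:9])[n:2]c1>>CC(C)c1cc[c:3]2[n:4][n:7][n:9][n:2]2c1`? N2-N9 forms, between the ring nitrogen and the terminal nitrogen of the azide group. No bond breaks outright: every atom of the chain stays joined to its neighbour on both sides of the arrow. C3-N4 and N7-N9 are present in reactant and product alike, and their bond orders change.

What does the reactant offer for this? Its six-membered ring holds N2 as its one nitrogen, and C3 is the ring carbon beside it. C3 bears the azide chain, which runs from N4 through N7 to N9. The drawing puts a formal plus charge on N7 and a formal minus charge on N9. N2 has two ring neighbours and carries no substituent.

Where does the isopropyl group stand? It stands on the ring carbon opposite C3, on the same carbon in reactant and product. None of its bonds is among those that change.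

What ring does the closure give? In the product, the new bond N2-N9 closes a five-membered ring of C3, N4, N7, N9 and N2. This ring holds four nitrogens and one carbon, and it shares N2 and C3 with the six-membered ring. N2 has three ring bonds in the product, and the drawing of the product bears no formal charges.

Does anything enter or leave? Nothing does. Reactant and product hold the same atoms, so the step is an isomerisation in which one molecule closes on itself.

How high is the barrier of this closure?

Each number in a solvent rests on single points at the gas-phase geometries, in electronic energy at B3LYP-D3(BJ)/def2-SVP, and is set against the gas phase; the barrier is counted from the minimum at the reactant end of the path; up to 0.5 kcal/mol counts as about the same. The calculation finds a barrier of 20.3 kcal/mol in the gas phase. With the conductor-like model, acetonitrile lowers the barrier by 1.5 kcal/mol; toluene lowers it by 0.8 kcal/mol. With SMD, acetonitrile lowers the barrier by 2.3 kcal/mol; toluene lowers it by 1.5 kcal/mol. For acetonitrile SMD leaves the barrier 0.8 kcal/mol below the conductor-like model's, the larger of the two gaps between the models.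

Charges are IAO charges. The labelled atoms as drawn are the ring nitrogen N2, the ring carbon C3 and the azide nitrogens N4, N7 and N9, and the bonds that change at them are N2-N9, which forms, and C3-N4 and N7-N9, whose bond orders change. The labelled atoms bear 0.35 e less charge, whatever its sign, at the transition state than at the reactant end of the path. Of every 100 of the 7,221 steps computed alike whose labelled atoms bear over 0.10 e less charge, signs aside, at the transition state, acetonitrile in the conductor-like model lowers the barrier in 31, leaves it about the same in 37 and raises it in 32: this step is one of the 31 with the lower barrier; in SMD acetonitrile lowers this step's barrier.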